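A: Start from `F[C:3]([CH2:1][O:5][CH:9]=[CH2:7])=[CH2:6]`. C3 carries the fluorine and is doubly bonded to the methylene C6. Its other neighbour, the methylene C1, is bound to O5, and O5 sits on the vinyl group made of C9 and C7.
B: So six atoms run in a chain from C6 to C7. What has to change to reach `F[C:3](=[CH2:1])[CH2:6][CH2:7][CH:9]=[O:5]`?
A: C7-C6 forms and O5-C1 breaks. C9-O5 rises to a double bond, and so does C1-C3. C7-C9 drops to a single bond, and C3-C6 does likewise. The reacting atoms form a ring of six atoms at the transition state, in the boat shape.
B: How high is that saddle point, and which number is meant by the barrier?
A: A convention comes before any value: energies are given in electronic energy at ωB97M-V/def2-TZVP//B3LYP-D3(BJ)/def2-SVP in the gas phase, unless something else is named, and a barrier is counted from the reactant at its lowest located minimum. The calculation then gives a barrier of 38.1 kcal/mol in electronic energy above the reactant at its lowest located minimum at ωB97M-V/def2-TZVP//B3LYP-D3(BJ)/def2-SVP in the gas phase.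
B: What does the zero-point energy do to it?
A: By the calculation, going from electronic energy to electronic energy with zero-point energy lowers the barrier, counted from the reactant at its lowest located minimum, by 1.6 kcal/mol.
B: And the enthalpy?
A: There the calculation gives a barrier of 36.1 kcal/mol in enthalpy above the reactant at its lowest located minimum at ωB97M-V/def2-TZVP//B3LYP-D3(BJ)/def2-SVP in the gas phase.
B: Remind me what the next quantity stands for.
A: The free energy of activation is the free energy of the transition state minus that of the reactant, thermal and entropic terms included.
B: How does it come out with harmonic frequencies?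
A: In the calculation, going from electronic energy to free energy (harmonic, 1 atm) moves the barrier, counted from the reactant at its lowest located minimum, by 0.8 kcal/mol, which counts as about the same.
B: What about the low modes and the standard state?
A: With both changed, the calculation gives a barrier of 37.0 kcal/mol in free energy (low modes after Grimme, 1 M) above the reactant at its lowest located minimum at ωB97M-V/def2-TZVP//B3LYP-D3(BJ)/def2-SVP in the gas phase.
B: Now keep the geometry and change the level. What does each one give?
A: According to the calculations, the same saddle point gives a barrier in electronic energy above the reactant at its lowest located minimum in the gas phase of 32.8 kcal/mol at B3LYP-D3(BJ)/def2-SVP, 41.6 kcal/mol at M06-2X/def2-SVP, 40.5 kcal/mol at ωB97M-V/def2-SVP, 38.2 kcal/mol at ωB97X-D/def2-TZVP and 38.1 kcal/mol at ωB97M-V/def2-TZVP.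
B: How do these stand against the level of the geometry itself?
A: For one functional, going from B3LYP-D3(BJ)/def2-SVP to M06-2X/def2-SVP//B3LYP-D3(BJ)/def2-SVP, in electronic energy in the gas phase, raises the barrier by 8.8 kcal/mol. For another, going from B3LYP-D3(BJ)/def2-SVP to ωB97M-V/def2-SVP//B3LYP-D3(BJ)/def2-SVP, in electronic energy in the gas phase, raises the barrier by 7.7 kcal/mol. For the third, going from B3LYP-D3(BJ)/def2-SVP to ωB97X-D/def2-TZVP//B3LYP-D3(BJ)/def2-SVP, in electronic energy in the gas phase, raises the barrier by 5.4 kcal/mol.
B: Does a surrounding medium move the barrier?
A: For toluene the calculation finds that going from the gas phase to a conductor-like polarizable continuum model of toluene at B3LYP-D3(BJ)/def2-SVP, in electronic energy, moves the barrier by 1.0 kcal/mol, which counts as about the same. For acetonitrile it finds that going from the gas phase to a conductor-like polarizable continuum model of acetonitrile at B3LYP-D3(BJ)/def2-SVP, in electronic energy, lowers the barrier by 1.9 kcal/mol.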